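Start with what is drawn: `C[Si:6](C)(C)[N:9]1CCC[C:8]1=[O:4]>>C[Si:6](C)(C)[O:4][C:8]1=[N:9]CCC1`. On the left, N9 carries a trimethylsilyl group, and its neighbour in the five-membered ring, C8, carries O4 as a carbonyl oxygen. On the right, the silyl group stands on O4. Si6-O4 forms and Si6-N9 breaks. N9-C8 rises to a double bond and C8-O4 drops to a single bond. The step drawn here, read from left to right, is a 1,3-shift of a silyl group from nitrogen to oxygen.

The saddle point and the minima on both sides were optimised at B3LYP-D3(BJ)/def2-SVP, and each further level is a single point on those geometries. What has to be known before any barrier is quoted for this step? How high does the saddle point stand at its own level? What does each further level give for it? How far does each figure lie from the first? And how do the two sides stand to each other?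

Energies are given in electronic energy at B3LYP-D3(BJ)/def2-SVP in the gas phase, unless something else is named, and a barrier is counted from the reactant at its lowest located minimum. For this step, the calculation has a barrier of 27.6 kcal/mol in electronic energy above the reactant at its lowest located minimum at B3LYP-D3(BJ)/def2-SVP in the gas phase. Is that figure tied to its level? Three single points come next. The first of them gives a barrier of 26.3 kcal/mol in electronic energy above the reactant at its lowest located minimum at B3LYP/def2-SVP//B3LYP-D3(BJ)/def2-SVP in the gas phase. The second gives a barrier of 26.1 kcal/mol in electronic energy above the reactant at its lowest located minimum at B3LYP-D3(BJ)/6-31G(d)//B3LYP-D3(BJ)/def2-SVP in the gas phase. The third gives a barrier of 24.9 kcal/mol in electronic energy above the reactant at its lowest located minimum at B3LYP/6-31G(d)//B3LYP-D3(BJ)/def2-SVP in the gas phase. Two further levels remain to be asked. One of them stands at a barrier of 28.0 kcal/mol in electronic energy above the reactant at its lowest located minimum at M06-2X/6-311+G(d,p)//B3LYP-D3(BJ)/def2-SVP in the gas phase. The other has a barrier of 27.7 kcal/mol in electronic energy above the reactant at its lowest located minimum at ωB97X-D/def2-SVP//B3LYP-D3(BJ)/def2-SVP in the gas phase.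

Now the two sides. The geometry's own level has a reaction energy of 7.2 kcal/mol in electronic energy between the separate, relaxed molecules of the two sides at B3LYP-D3(BJ)/def2-SVP in the gas phase. Taken in the same order, the next two levels bring a reaction energy of 5.1 kcal/mol in electronic energy between the separate, relaxed molecules of the two sides at B3LYP/def2-SVP//B3LYP-D3(BJ)/def2-SVP in the gas phase and a reaction energy of 5.6 kcal/mol in electronic energy between the separate, relaxed molecules of the two sides at B3LYP-D3(BJ)/6-31G(d)//B3LYP-D3(BJ)/def2-SVP in the gas phase. After them come a reaction energy of 3.4 kcal/mol in electronic energy between the separate, relaxed molecules of the two sides at B3LYP/6-31G(d)//B3LYP-D3(BJ)/def2-SVP in the gas phase and a reaction energy of 6.1 kcal/mol in electronic energy between the separate, relaxed molecules of the two sides at M06-2X/6-311+G(d,p)//B3LYP-D3(BJ)/def2-SVP in the gas phase. The remaining level has a reaction energy of 8.2 kcal/mol in electronic energy between the separate, relaxed molecules of the two sides at ωB97X-D/def2-SVP//B3LYP-D3(BJ)/def2-SVP in the gas phase.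

How far, then, does each barrier lie from the one at the geometry's own level? Once more in the same order, going from B3LYP-D3(BJ)/def2-SVP to B3LYP/def2-SVP//B3LYP-D3(BJ)/def2-SVP, in electronic energy in the gas phase, lowers the barrier, counted from the reactant at its lowest located minimum, by 1.2 kcal/mol. Next, going from B3LYP-D3(BJ)/def2-SVP to B3LYP-D3(BJ)/6-31G(d)//B3LYP-D3(BJ)/def2-SVP, in electronic energy in the gas phase, lowers the barrier, counted from the reactant at its lowest located minimum, by 1.5 kcal/mol. Then, going from B3LYP-D3(BJ)/def2-SVP to B3LYP/6-31G(d)//B3LYP-D3(BJ)/def2-SVP, in electronic energy in the gas phase, lowers the barrier, counted from the reactant at its lowest located minimum, by 2.7 kcal/mol. For the fourth single point, going from B3LYP-D3(BJ)/def2-SVP to M06-2X/6-311+G(d,p)//B3LYP-D3(BJ)/def2-SVP, in electronic energy in the gas phase, moves the barrier, counted from the reactant at its lowest located minimum, by 0.4 kcal/mol, which counts as about the same. Finally, going from B3LYP-D3(BJ)/def2-SVP to ωB97X-D/def2-SVP//B3LYP-D3(BJ)/def2-SVP, in electronic energy in the gas phase, moves the barrier, counted from the reactant at its lowest located minimum, by 0.2 kcal/mol, which counts as about the same.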